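Look at `C[C:3]([CH3:1])=[C:6](C)[C:9](C1CC1)=[O:5]>>C[C:3](=[CH2:1])/[C:6](C)=[C:9](/C1CC1)[OH:5]` and start with the groups around the atoms that react. C3 carries two methyl groups, and C1 is the carbon of one of them, with H1 among its hydrogens. C3 is double-bonded to C6, which bears a methyl group of its own and the carbonyl carbon C9. C9 bears the carbonyl oxygen O5 and a cyclopropyl group. As drawn, from left to right, this step is a [1,5] sigmatropic shift of hydrogen from a methyl group, cis to the carbonyl group, to the oxygen of an enone or enal, giving a dienol. Which atom gives up hydrogen, and which takes it? C1 gives up H1 and O5 takes it: H1-C1 breaks and H1-O5 forms. What happens along the chain from C1 to O5? C1-C3 rises to a double bond, C3-C6 drops to a single bond, C6-C9 rises to a double bond, and C9-O5 drops to a single bond. What do you have in the product? C1 is now a methylene end, and O5 is the oxygen of a hydroxyl group on C9. Counted from the reactant at its lowest located minimum: electronic energies, gas phase, geometries from B3LYP-D3(BJ)/def2-SVP throughout. This step's barrier reads 26.5 kcal/mol at B3LYP-D3(BJ)/def2-SVP and 28.0 kcal/mol at B3LYP-D3(BJ)/def2-TZVP, a move by +1.5 kcal/mol. In its class the 225 steps computed alike have a median move of +1.1 kcal/mol; eight of ten moves range from +0.7 kcal/mol to +1.7 kcal/mol: this step lies inside that span. For a next step computed alike, put the B3LYP-D3(BJ)/def2-TZVP barrier at the B3LYP-D3(BJ)/def2-SVP barrier plus the class's median, allowance 0.6 kcal/mol: it held in eight of ten or more of these steps. Taken as it is, this step's barrier at B3LYP-D3(BJ)/def2-SVP misses the one at B3LYP-D3(BJ)/def2-TZVP by 1.5 kcal/mol; with the median added the sum reads 27.6 kcal/mol and misses by 0.4 kcal/mol: within the allowance. This step is itself among the 225 steps counted.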